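I start with the ring of six reacting atoms at the saddle point of `C/[CH:2]=[CH:3]\[CH3:1].C/[N:5]=[CH:8]/C>>C[NH:5][CH:8](C)[CH:2](C)[CH:3]=[CH2:1]`: C2, C3, C1, H1, N5 and C8. `C/[CH:2]=[CH:3]\[CH3:1]` brings C2, C3, C1 and H1. `C/[CH:8]=[N:5]/C` brings N5 and C8. I walk round the ring, bond by bond. C8-C2 forms. N5-H1 forms. C1-H1 breaks. C3-C2 drops to a single bond. C1-C3 rises to a double bond. C8-N5 drops to a single bond. So H1 ends on N5. C1 starts as a methyl carbon and ends as a methylene end. In the product, C2 keeps its methyl group and C8 keeps its own.

That settles the bonds. Now the geometry. The saddle point and the minima on both sides were optimised at B3LYP-D3(BJ)/def2-SVP in the gas phase. Every other level here is a single point on those geometries.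

Two questions are open. What barrier does each level give for this saddle point? By how much does each single point differ from the geometry's own level?

I need an energy now. Energies are given in electronic energy at B3LYP-D3(BJ)/def2-SVP in the gas phase, unless something else is named, and a barrier is counted from the separated molecules. The calculation gives a 26.9 kcal/mol barrier in electronic energy above the separated molecules at B3LYP-D3(BJ)/def2-SVP in the gas phase. I note that and take the first single point, which yields a 36.3 kcal/mol barrier in electronic energy above the separated molecules at B3LYP/def2-SVP//B3LYP-D3(BJ)/def2-SVP in the gas phase. The second single point comes to a 32.9 kcal/mol barrier in electronic energy above the separated molecules at M06-2X/def2-TZVP//B3LYP-D3(BJ)/def2-SVP in the gas phase.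

Now I set each single point beside the geometry's own level, in that order. Going from B3LYP-D3(BJ)/def2-SVP to B3LYP/def2-SVP//B3LYP-D3(BJ)/def2-SVP, in electronic energy in the gas phase, raises the barrier, counted from the separated molecules, by 9.4 kcal/mol. I write that down and take the remaining one. Going from B3LYP-D3(BJ)/def2-SVP to M06-2X/def2-TZVP//B3LYP-D3(BJ)/def2-SVP, in electronic energy in the gas phase, raises the barrier, counted from the separated molecules, by 6.1 kcal/mol.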